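Notes to self on what "the barrier" means, using one methyl transfer: `CC[O-:3].C[S+:9](C)[CH3:5]>>CC[O:3][CH3:5].C[S:9]C`.

Start from the drawing. O3 is the negatively charged oxygen of `CC[O-:3]`, and it sits at the end of an ethyl group. C5 is one of three methyl groups on S9, the positively charged sulfur of `C[S+:9](C)[CH3:5]`; C5 itself carries only hydrogens besides the sulfur. In the same step O3-C5 forms and C5-S9 breaks. An anion and a cation go in, two neutral molecules come out: the ether `CCOC` and the sulfide `CSC`.

There is one saddle point here. How high is it, and how does the answer depend on the kind of energy that is quoted and on the level at which the same geometries are evaluated? I need a convention to begin with: barriers are counted from the separated molecules; the geometries were optimised in that medium too; unless something else is named they are given in electronic energy, in a conductor-like polarizable continuum model of acetonitrile, at ωB97M-V/def2-TZVP//B3LYP-D3(BJ)/ma-def2-SVP (with p functions on hydrogen).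

In that convention the calculation gives a barrier of 7.5 kcal/mol in electronic energy above the separated molecules at ωB97M-V/def2-TZVP//B3LYP-D3(BJ)/ma-def2-SVP (with p functions on hydrogen) in a conductor-like polarizable continuum model of acetonitrile.

Now the kinds of energy, one at a time. Zero-point energy is the vibrational energy that a molecule keeps even in its lowest vibrational state, added up over all its modes. With it included, the same saddle point stands at a barrier of 7.8 kcal/mol in electronic energy with zero-point energy above the separated molecules at ωB97M-V/def2-TZVP//B3LYP-D3(BJ)/ma-def2-SVP (with p functions on hydrogen) in a conductor-like polarizable continuum model of acetonitrile. For the thermal step, going from electronic energy to enthalpy at B3LYP-D3(BJ)/ma-def2-SVP (with p functions on hydrogen) in a conductor-like polarizable continuum model of acetonitrile moves the barrier, counted from the separated molecules, by 0.5 kcal/mol, which counts as about the same. What does the free energy do? Here going from electronic energy to free energy (harmonic, 1 atm) at B3LYP-D3(BJ)/ma-def2-SVP (with p functions on hydrogen) in a conductor-like polarizable continuum model of acetonitrile raises the barrier, counted from the separated molecules, by 9.4 kcal/mol. Quoted as a height, that is a barrier of 16.9 kcal/mol in free energy (harmonic, 1 atm) above the separated molecules at ωB97M-V/def2-TZVP//B3LYP-D3(BJ)/ma-def2-SVP (with p functions on hydrogen) in a conductor-like polarizable continuum model of acetonitrile. Handling the low modes after Grimme, at the same standard state, the computed value is a barrier of 18.0 kcal/mol in free energy (low modes after Grimme, 1 atm) above the separated molecules at ωB97M-V/def2-TZVP//B3LYP-D3(BJ)/ma-def2-SVP (with p functions on hydrogen) in a conductor-like polarizable continuum model of acetonitrile. The standard state is the remaining choice; in the harmonic treatment I get a barrier of 15.0 kcal/mol in free energy (harmonic, 1 M) above the separated molecules at ωB97M-V/def2-TZVP//B3LYP-D3(BJ)/ma-def2-SVP (with p functions on hydrogen) in a conductor-like polarizable continuum model of acetonitrile.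

Next the level of theory, back in the bare electronic energy. Nothing is reoptimised; only the single points change. Side by side, on the geometries optimised at B3LYP-D3(BJ)/ma-def2-SVP (with p functions on hydrogen), the saddle point's and those of the minima on both sides, the barrier in electronic energy above the separated molecules in a conductor-like polarizable continuum model of acetonitrile comes to 5.6 kcal/mol at B3LYP-D3(BJ)/ma-def2-SVP (with p functions on hydrogen), 4.1 kcal/mol at B3LYP-D3(BJ)/def2-TZVP, 7.4 kcal/mol at M06-2X/def2-TZVP, 8.3 kcal/mol at ωB97X-D/def2-TZVP and 7.5 kcal/mol at ωB97M-V/def2-TZVP. I keep these as five answers to one question and give no verdict among them.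

Reminder for later: whenever I copy a number for this step, copy its kind of energy, zero, level and medium with it. The value I will carry forward, with both the low-mode treatment and the other standard state in place, is a barrier of 16.1 kcal/mol in free energy (low modes after Grimme, 1 M) above the separated molecules at ωB97M-V/def2-TZVP//B3LYP-D3(BJ)/ma-def2-SVP (with p functions on hydrogen) in a conductor-like polarizable continuum model of acetonitrile.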